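The groups around the reacting atoms can be read straight off the drawing of this step, `C=[C:8]([O:5]C)/[C:2](O)=[CH:1]\N>>C=[C:8]=[C:2](O)[C@H:1](N)[O:5]C`. Sorted by what happens to the bonds, this step stands with steps that start from one molecule, from two public data sets, recomputed alike, in which likewise a carbon-oxygen bond forms, a carbon-oxygen bond breaks, a carbon-carbon single bond becomes a double bond and a carbon-carbon double bond becomes a single bond. Of a structure only the changing bonds, and which of them have an atom in common, decide on membership; 10 non-hydrogen atoms is the largest member's size.

The reactant is a diene built on a chain of four carbons: a methylene end, then C8, C2 and C1. C8 is joined by a double bond to the methylene carbon and carries the methoxy group through O5. Its neighbour C2 carries a hydroxyl group and has a double bond to C1. C1, at the end of the chain, carries one hydrogen and an amino group. Each of the three reacting carbons therefore bears a heteroatom: oxygen on C8, oxygen on C2, nitrogen on C1. O5 is the atom that changes partners: C8-O5 breaks and C1-O5 forms in the same step. At the saddle point, C1, C2, C8 and O5 form a ring of four atoms. C2-C1 drops to a single bond, and C2-C8 rises to a double bond. The product is an allene: C8 now has double bonds on both sides, to the methylene carbon and to C2, and bears no oxygen. C1 is now a saturated carbon bearing hydrogen, the amino group and O5, and it is a stereocentre as drawn.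

Electronic energies in the gas phase, barriers from the minimum at the reactant end of the path; both levels on geometries from B3LYP-D3(BJ)/def2-SVP. 73.4 kcal/mol at B3LYP-D3(BJ)/def2-SVP, 75.5 kcal/mol at ωB97M-V/def2-TZVP: this step's barrier moves by +2.1 kcal/mol between the two. The class's own record, 302 steps computed alike: a median move of +0.7 kcal/mol, eight of ten from -1.5 kcal/mol to +4.4 kcal/mol: this step lies inside that span. The class's median move, +0.7 kcal/mol, is smaller than the allowance: on a next step of this class computed alike it is the allowance that counts: 3.7 kcal/mol around the barrier at B3LYP-D3(BJ)/def2-SVP with the median added, as in eight of ten or more of these steps. With nothing added this step's barrier at B3LYP-D3(BJ)/def2-SVP lies 2.1 kcal/mol from the one at ωB97M-V/def2-TZVP; the class's median brings it to 74.1 kcal/mol, which is 1.4 kcal/mol off: within the allowance. This step belongs to the 302 steps counted.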